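`CC(=O)C[CH2:7][c:6]1[n:4][o:1][c:8](=O)[o:2]1>>CC(=O)C[CH2:7][N:4]=[C:6]=[O:2].O=[C:8]=[O:1]`

`O=[c:8]1[o:1][n:4][c:6]([CH2:7]CC(F)F)[o:2]1>>O=[C:8]=[O:1].FC(F)C[CH2:7][N:4]=[C:6]=[O:2]`

One class holds both reactions shown: taken from left to right as drawn, either one is a loss of carbon dioxide from a dioxazolone to an isocyanate (the Lossen type).

The acetyl member and the difluoromethyl member both have a single molecule on the left-hand side: a five-membered dioxazolone ring bearing a carbonyl oxygen and a chain of two methylene groups that ends in the varied group. The ring atoms are C6, N4, O1, C8 and O2, and the chain is attached to C6 through its methylene carbon C7. Two molecules stand on the right-hand side of each reaction: an isocyanate, in which the chain ends in C7, N4, C6 and O2, and carbon dioxide, made up of C8, O1 and the carbonyl oxygen. The right-hand side has one new bond, C7-N4. Three bonds of the left-hand side are gone: C7-C6, N4-O1 and C8-O2. C6-O2 rises to a double bond, and so does O1-C8. The one group that is changed stands at the end of the chain: an acetyl group in the acetyl member, a difluoromethyl group in the difluoromethyl member. On both sides of each reaction this group is bonded to the unlabelled methylene carbon next to C7. It therefore sits further off, with that one carbon between it and C7, the nearest atom whose bonds change.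

Reactants and products keep the structures optimised at B3LYP-D3(BJ)/def2-SVP, at whichever level their energy is computed; neither the kind of energy nor the medium changes: each number is an electronic reaction energy in the gas phase; two reaction energies within 1.0 kcal/mol of each other are too close to call; otherwise the more negative one is named as the lower; a reaction energy is, for both members, the difference between the separate, relaxed molecules of the two sides, left-hand side subtracted from right-hand side.

The acetyl member has a reaction energy of -36.9 kcal/mol at M06-2X/def2-TZVP, the difluoromethyl member one of -38.5 kcal/mol; the difference comes to 1.6 kcal/mol, and the lower value belongs to the difluoromethyl member.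

Taken at ωB97M-V/def2-TZVP, the reaction energy is -35.4 kcal/mol in the acetyl member's case and -36.7 kcal/mol in the difluoromethyl member's, so that the difluoromethyl member lies 1.3 kcal/mol lower.

On paper, the difluoromethyl member's reaction forwards and the acetyl member's backwards add up to an exchange, whose energy is the difluoromethyl member's reaction energy less the acetyl member's.

From M06-2X/def2-TZVP to ωB97M-V/def2-TZVP, +1.5 kcal/mol is the shift of the acetyl member's reaction energy and +1.8 kcal/mol that of the difluoromethyl member's; with its sign, the difference is -1.6 kcal/mol before and -1.3 kcal/mol after the change, 0.3 kcal/mol apart.

For this class the count runs over 269 pairs, which draw on 190 reactions: the median shift of a reaction energy is 1.6 kcal/mol in size, the median change of a difference 0.1 kcal/mol; eight in ten differences change by 0.3 kcal/mol or less; of 112 pairs with a lower member at M06-2X/def2-TZVP, that member is still the lower at ωB97M-V/def2-TZVP in 106, the other one in none, and the call is too close in 6; the pairs counted for the class include this pair.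

Looking ahead to the next pair of this class, carry the difference at M06-2X/def2-TZVP over unchanged; eight times out of ten the difference at ωB97M-V/def2-TZVP lies within 0.3 kcal/mol of that; of the 112 ranked pairs the ranking survives in 106; a difference changes by 0.1 kcal/mol in the median, a reaction energy on its own shifts by 1.6 kcal/mol: at least twice as much; the 0.3 kcal/mol reflects how the differences scatter, not how accurate either level is.

This pair: a change of 0.3 kcal/mol in the difference, within the 0.3 kcal/mol that covers eight pairs in ten; and the difluoromethyl member keeps the lower reaction energy from M06-2X/def2-TZVP to ωB97M-V/def2-TZVP.

How often such an estimate holds was counted on some computed cases of the class; for further cases it may hold less often.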